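In `COC(=O)[C:9](/[CH:3]=[N:6]/c1ccccc1)=[N+:1]=[N-:7]>>COC(=O)[c:9]1[cH:3][n:6](-c2ccccc2)[n:7][n:1]1` the bond to be made is N6-N7, and the drawing breaks none. The step drawn here, read from left to right, is a ring closure of an alpha-diazoimine to a 1,2,3-triazole. The reactant is an open chain. C9 carries a methyl ester group and is doubly bonded to N1, and N1 is doubly bonded in turn to the terminal atom N7; this is the diazo unit, with a formal positive charge on N1 and a formal negative charge on N7. The remaining neighbour of C9 is C3, a carbon that bears one hydrogen and is doubly bonded to the imine nitrogen N6, and N6 carries a phenyl group. The chain N6, C3, C9, N1, N7 has five atoms, and one molecule supplies both ends of the new bond. The product is a neutral five-membered ring in which C9 is bonded to C3, C3 to N6, N6 to N7, N7 to N1, and N1 back to C9. The formal charges of the diazo unit are absent from its drawing. In the ring as drawn with localised bonds, C3-N6 drops to a single bond, and so does C9-N1. In that same drawing, C3-C9 rises to a double bond. N6 has two neighbours in the reactant and three in the product: C3, N7 and a carbon of the phenyl group. N7 has one neighbour in the reactant and two in the product. Barriers are told in electronic energy, at B3LYP-D3(BJ)/def2-SVP; no structure was relaxed in a solvent model: each such model acts on the gas-phase geometries as they are; the zero of every barrier is the reactant at its lowest located minimum. For this step a barrier of 7.3 kcal/mol in a conductor-like polarizable continuum model of acetonitrile stands beside one of 6.7 kcal/mol in the SMD (solvation model based on density) continuum model of acetonitrile, a shift of -0.6 kcal/mol with the change of model. Looking at all 92 counted steps of this class, this change of model moves the barrier by -0.6 kcal/mol in the median; -0.7 kcal/mol to -0.4 kcal/mol covers eight of ten steps; this step, itself counted, lies within that span. Should a further step of the class come up, the estimate of the barrier in the SMD model of acetonitrile is the value in the conductor-like model of acetonitrile less 0.6 kcal/mol; the margin that goes with the estimate is 0.2 kcal/mol (so far does the span reach from its median); what the margin covers is the shift's spread among the counted steps, not a model's error. For the step at hand, 7.3 kcal/mol less 0.6 kcal/mol gives 6.7 kcal/mol, the very value computed in the SMD model of acetonitrile, to the tenth; without the 0.6 kcal/mol of the rule the gap is 0.6 kcal/mol.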